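`c1ccc([C:4]#[N+:3][S-:8])cc1.COC(=O)CC[C:5]#[CH:2]>>COC(=O)CC[c:5]1[c:4](-c2ccccc2)[n:3][s:8][cH:2]1`

`c1ccc([C:4]#[N+:3][S-:8])cc1.c1cncc(C[C:5]#[CH:2])c1>>c1ccc(-[c:4]2[n:3][s:8][cH:2][c:5]2Cc2cccnc2)cc1`

The pair shown is made of two reactions of a single class: each time, from left to right as drawn, a 1,3-dipolar cycloaddition of a nitrile sulfide to an alkyne.

Both reactions start from the same nitrile sulfide, in which a phenyl group stands on C4 and the chain C4, N3, S8 ends in sulfur. The second molecule on each left-hand side is a terminal alkyne: C2 bears a hydrogen atom and C5 a methylene group. The right-hand side of each reaction is a single molecule, built on a five-membered ring that holds one nitrogen atom and one sulfur atom. Two bonds form, alike in both reactions: C4-C5 joins the nitrile carbon to the inner alkyne carbon, and S8-C2 joins sulfur to the terminal alkyne carbon. No bond breaks as drawn: the triple bonds C4-N3 and C5-C2 of the left-hand side appear as ring bonds on the right-hand side, the atoms of each pair still joined. The formal charges on N3 and S8 are absent from the right-hand side. The one change between the reactions lies on the methylene group at C5. In the (methoxycarbonyl)methyl member that methylene carries a (methoxycarbonyl)methyl group, and in the 3-pyridyl member a 3-pyridyl group. On both sides of each reaction the changed group sits further off from the atoms whose bonds change, separated from C5 by that methylene; on the right-hand side C5 is the ring carbon next to the phenyl-bearing C4.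

Which member has the lower, that is the more negative, reaction energy is said only for differences above 1.0 kcal/mol; the four reaction energies are electronic energies, computed for the gas phase; right-hand side less left-hand side, taken between the separate, relaxed molecules of the two sides: that is either member's reaction energy; the four numbers rest on the structures optimised at B3LYP-D3(BJ)/def2-SVP.

The reaction energies at B3LYP/def2-SVP are -64.7 kcal/mol (the (methoxycarbonyl)methyl member) and -66.8 kcal/mol (the 3-pyridyl member): a difference of 2.1 kcal/mol, and the 3-pyridyl member lies lower.

At B3LYP-D3(BJ)/def2-SVP the (methoxycarbonyl)methyl member shows a reaction energy of -78.6 kcal/mol, the 3-pyridyl member one of -79.1 kcal/mol: too close to call, the difference being 0.5 kcal/mol.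

Subtracting the (methoxycarbonyl)methyl member's reaction energy from the 3-pyridyl member's gives the energy of a formal exchange: the 3-pyridyl member's reaction forwards, the (methoxycarbonyl)methyl member's backwards.

Putting B3LYP-D3(BJ)/def2-SVP in place of B3LYP/def2-SVP shifts the (methoxycarbonyl)methyl member's reaction energy by -13.9 kcal/mol and the 3-pyridyl member's by -12.3 kcal/mol: the difference goes from -2.1 kcal/mol to -0.5 kcal/mol, a change of 1.6 kcal/mol.

From 325 reactions of this class 434 pairs were formed and counted: the median shift of a reaction energy is 8.4 kcal/mol in size, the median change of a difference 0.3 kcal/mol; eight in ten differences change by 0.9 kcal/mol or less; a lower member can be named at B3LYP/def2-SVP in 262 pairs: at B3LYP-D3(BJ)/def2-SVP the same member is lower in 212, the other in none, and the call is too close in 50; the pairs counted for the class include this pair.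

For a pair of the class that was not counted, the difference at B3LYP/def2-SVP is kept as the estimate at B3LYP-D3(BJ)/def2-SVP, with 0.9 kcal/mol either way covering eight cases out of ten; in 212 of the 262 ranked pairs the lower member stays the same; single reaction energies are shifted at least twice as much, 8.4 kcal/mol against 0.3 kcal/mol in the median; the counts compare one setting with the other and give no verdict on either level.

For this pair the rule is off by 1.6 kcal/mol, a miss outside the 0.9 kcal/mol that covers eight pairs in ten; and a ranking is possible at B3LYP/def2-SVP (the 3-pyridyl member lower) but not at B3LYP-D3(BJ)/def2-SVP.

How often such an estimate holds was counted on some computed cases of the class; for further cases it may hold less often.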